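Notes to self, for when I come back to this one. Start at the reactant end of the path, with the ring still closed: `COC1=C[C@H](Oc2ccccc2)C1=O`. The step as drawn, with labels on the reacting atoms, is `CO[C:3]1=[CH:4][C@H:9](Oc2ccccc2)[C:7]1=O>>CO[C:3](/[CH:4]=[CH:9]/Oc1ccccc1)=[C:7]=O`.

As drawn, from left to right, this step is an electrocyclic ring opening of a cyclobutenone to a vinylketene.

Read the left side atom by atom. Four carbons make the ring: C3, C4, C9 and C7. C3 carries the methoxy group and is double-bonded to C4. C4 carries one hydrogen. C9 is the stereocentre, with a hydrogen and the phenoxy group on it. C7 is the carbonyl carbon, bonded to both C9 and C3, and that completes the ring.

Now the right side. There is no ring any more, only an open chain: the phenoxy group on C9 at one end, then C4, then C3 with its methoxy group, then C7 with its oxygen at the other end.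

So the bookkeeping goes like this. C7-C9 breaks, and it is the one bond that does. No new bond appears anywhere on the list. The other three bonds change order: C7-C3 rises to a double bond, C4-C9 rises to a double bond, and C3-C4 drops to a single bond. The hydrogens and the methoxy and phenoxy groups stay on the same carbons on both sides.

What is open? Where along the stretch in which the bonds change does the transition state lie? How high is it? Does the path have one stage or several? What do the length and bond order of C7-C9 look like on each side of the top? And where does the open chain stand in energy against the ring?

Conventions for all the numbers here: energies are given in electronic energy at B3LYP-D3(BJ)/def2-SVP in the gas phase, unless something else is named, and a barrier is counted from the minimum at the reactant end of the path. Also, the charges are IAO charges and the bond orders are of Wiberg's kind, in the IAO basis.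

On the overall form of the climb, the path has a single stage.

Now walk the path from the ring side. The bond to watch is the one that breaks. With the four-membered ring stretched along that bond, at 50% of the stretch of the path in which the bonds change the electronic energy at B3LYP-D3(BJ)/def2-SVP in the gas phase is 23.4 kcal/mol above the minimum at the reactant end of the path, with C7-C9 at 2.08 Å (bond order 0.50). Where does C7-C9 stand in its own change? C7-C9 reaches half of its change at 52% of the stretch of the path in which the bonds change.

Next, the top of the path. Where is it? The transition state comes at 59% of that stretch. Judged by how far the bond changes have come, the transition state is late.

And how high is that top? The climb comes out as a barrier of 24.7 kcal/mol in electronic energy above the minimum at the reactant end of the path at B3LYP-D3(BJ)/def2-SVP in the gas phase. Right beside it stands a barrier of 29.5 kcal/mol in electronic energy above the minimum at the reactant end of the path at ωB97M-V/def2-TZVP//B3LYP-D3(BJ)/def2-SVP in the gas phase.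

Go on past the transition state and check the same bond once more. On the other side of the top, at 75% of the stretch of the path in which the bonds change the electronic energy at B3LYP-D3(BJ)/def2-SVP in the gas phase is 21.5 kcal/mol above the minimum at the reactant end of the path, with C7-C9 at 2.42 Å (bond order 0.16). The point at 75% of that stretch is not the path's end: its energy stands 11.0 kcal/mol above the minimum at the product end of the path. The step has a reaction energy of 10.5 kcal/mol in electronic energy between the minima at the two ends of the path at B3LYP-D3(BJ)/def2-SVP in the gas phase.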